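Read as drawn, the reaction `FC(F)(F)[C:2]1=[C:9](C(F)(F)F)[C@@:3]2(C3OCCO3)O[C@@H:6]1[CH:4]=[CH:7]2>>FC(F)(F)[c:2]1[c:9](C(F)(F)F)[c:3](C2OCCO2)o[cH:6]1.[CH:7]#[CH:4]` places a trifluoromethyl group on C2 and another on C9, a dioxolanyl group on C3, and one hydrogen each on C6, C4 and C7. The step drawn here, read from left to right, is a retro-Diels-Alder loss of an alkyne from a 7-oxanorbornadiene to a furan.

The reactant `FC(F)(F)[C:2]1=[C:9](C(F)(F)F)[C@:3]2(C3OCCO3)[CH:7]=[CH:4][C@H:6]1O2` is bicyclic, with C3 and C6 as its two bridgehead carbons. Three bridges join them: a single oxygen atom, the pair C2 and C9 linked by a double bond, and the pair C4 and C7 linked by a second double bond. The double bond between C2 and C9 thus bears both trifluoromethyl groups, and the one between C4 and C7 bears hydrogens alone. C3 has no hydrogen: it is bonded to the bridging oxygen, to C9, to C7 and to the dioxolanyl group, a five-membered ring attached through the carbon that lies between its two oxygens. C6 is bonded to the bridging oxygen, to C2, to C4 and to its hydrogen.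

Two bonds must break: C3-C7 breaks at one bridgehead and C6-C4 breaks at the other. In the ring that stays behind, C3-C9 rises to a double bond, C2-C6 rises to a double bond, and C9-C2 drops to a single bond. Between the two departing carbons, C4-C7 rises to a triple bond. The new molecules are the furan `FC(F)(F)[c:2]1[cH:6]o[c:3](C2OCCO2)[c:9]1C(F)(F)F`, in which C3 keeps its dioxolanyl group and C6 its hydrogen, and the alkyne `C#C`.

Gas phase, electronic energies, barriers from the reactant at its lowest located minimum; the geometries come from B3LYP-D3(BJ)/def2-SVP. This step's barrier reads 37.1 kcal/mol at B3LYP-D3(BJ)/def2-SVP and 35.4 kcal/mol at B3LYP-D3(BJ)/def2-TZVP, a move by -1.7 kcal/mol. The class's own record, 153 steps computed alike: a median move of -1.6 kcal/mol, eight of ten from -2.4 kcal/mol to -1.2 kcal/mol: this step lies inside that span. The barrier at B3LYP-D3(BJ)/def2-SVP with the class's median added came within 0.8 kcal/mol of the barrier at B3LYP-D3(BJ)/def2-TZVP in eight of ten or more of these steps: allow for as much on a next step of the class. Held against this step: the sum, 35.5 kcal/mol, lies 0.1 kcal/mol from the barrier at B3LYP-D3(BJ)/def2-TZVP, 35.4 kcal/mol: inside the allowance.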